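Note to self, start from the drawing: `CC[C:6]#[N+:5][CH2-:8].C1CC1[N:1]=[CH2:9]>>CC[C:6]1=[N:5][CH2:8][N:1](C2CC2)[CH2:9]1`. The step drawn here, read from left to right, is a 1,3-dipolar cycloaddition of a nitrile ylide to an imine.

The nitrile ylide `[CH2-:8][N+:5]#[C:6]CC` is a chain of three atoms, C6, N5 and C8. C6 carries an ethyl group and is triple-bonded to N5, which bears the formal positive charge. C8 is a methylene end with two hydrogens, and it bears the formal negative charge. The imine `[CH2:9]=[N:1]C1CC1` has N1 doubly bonded to C9. N1 carries a cyclopropyl group, and C9 is a methylene end with two hydrogens.

Two new bonds are needed. C6-C9 forms, joining the ethyl-bearing carbon of the ylide to the methylene carbon of the imine. C8-N1 forms, joining the methylene end of the ylide to the cyclopropyl-bearing nitrogen. C9-N1 drops to a single bond.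

The product `CC[C:6]1=[N:5][CH2:8][N:1](C2CC2)[CH2:9]1` is neutral and holds a new five-membered ring of C6, N5, C8, N1 and C9. In it, C6 bears the ethyl group and a double bond to N5, N1 has three single bonds, and C8 and C9 are ring methylene groups.

One level throughout, B3LYP-D3(BJ)/def2-SVP, geometries and harmonic frequencies included; 298.15 K, ideal gases at 1 atm each; in this class two molecules meet at the saddle point; each barrier is taken from the separated molecules. A free energy of activation holds more than the electronic barrier: the changes in zero-point energy and thermal enthalpy, and the entropy change times minus the temperature. In free energy the barrier of this step reads 16.1 kcal/mol, in electronic energy 2.9 kcal/mol: they differ by the correction, +13.2 kcal/mol. The entropy term alone comes to +12.4 kcal/mol: at the saddle point two molecules move as one unit, and free motion has turned into vibration. In the 30 steps counted for this class the median correction is +13.4 kcal/mol, four in five from +12.9 kcal/mol to +14.8 kcal/mol; this step's correction lies inside that range. For a further step of the class: its electronic barrier plus 13.4 kcal/mol, margin 1.4 kcal/mol: enough in at least four of five counted steps. For this step the sum is 16.3 kcal/mol, the computed barrier 16.1 kcal/mol: a gap of 0.2 kcal/mol, inside the margin.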